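Start with the bonds that have to be made and broken in `O=[C:7]=[CH:5]F.CC(C(C)C)=[C:9]=[O:2]>>C/C(C(C)C)=[C:9]1\[C@H:5](F)[C:7](=O)[O:2]1`. C5-C9 is a new bond, and C7-O2 is a new bond. C5-C7 drops to a single bond, and C9-O2 drops to a single bond. Neither of those two breaks: the atoms joined at the start stay joined.

What are you looking at? Two ketenes, each with two cumulated double bonds. One is `O=[C:7]=[CH:5]F`: C5 carries a fluorine and a hydrogen, and C7 is the middle carbon, with an oxygen as its other neighbour. The other is `CC(C(C)C)=[C:9]=[O:2]`: C9 is the middle carbon, O2 is its oxygen, and the remaining neighbour of C9 is a carbon with a methyl and an isopropyl group.

Now walk the new connections. Which atom meets which? C5, the end carbon of the fluorinated ketene, joins C9, the middle carbon of its partner. C7 joins O2. Go round the atoms: C9 to C5, C5 to C7, C7 to O2, O2 back to C9, so a four-membered ring closes.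

What does the product look like? It is `C/C(=[C:9]1/[O:2][C:7](=O)[C@H:5]1F)C(C)C`, a four-membered lactone: O2 is the ring oxygen, and C7 is the carbonyl carbon, which keeps the oxygen it brought along. C9 keeps its double bond to the carbon with the methyl and isopropyl groups, and that double bond now stands outside the ring. C5 keeps its fluorine and its hydrogen and now has four different neighbours, so it is a stereocentre, drawn with one definite configuration. Count the neighbours at the other ring atoms: C7 and C9 each end with three, and O2 ends with two.

How high is the pass on the way to that ring?

Each number in a solvent rests on single points at the gas-phase geometries, in electronic energy at B3LYP-D3(BJ)/def2-SVP, and is set against the gas phase; the barrier is counted from the complex of the two partners; up to 0.5 kcal/mol counts as about the same. The calculation finds a barrier of 17.8 kcal/mol in the gas phase. For acetonitrile, the conductor-like model lowers the barrier by 0.2 kcal/mol; SMD lowers it by 0.5 kcal/mol: both count as about the same as in the gas phase. For toluene, the conductor-like model lowers the barrier by 0.1 kcal/mol; SMD lowers it by 0.5 kcal/mol: both count as about the same as in the gas phase. In the conductor-like model the barrier comes out about the same in acetonitrile and in toluene: 0.1 kcal/mol apart. By charge is meant the IAO charge. As drawn, the labelled atoms are C5, the end carbon bearing the fluorine, C7 and C9, the middle carbons of the two ketenes, and O2, the oxygen on C9: C5-C9 forms, C7-O2 forms, C5-C7 drops to a single bond and C9-O2 drops to a single bond. Signs aside, the labelled atoms bear about as much charge at the transition state as at the reactant end of the path. In every 100 steps computed alike whose labelled atoms bear about as much charge, signs aside, at the transition state, acetonitrile in the conductor-like model lowers the barrier in 51, raises it in 16 and leaves it about the same in 33: this step belongs to the 33 with about the same barrier; in SMD acetonitrile leaves this step's barrier about the same.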